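`COC(=O)[C:6]1=[C:2](C)[C@@H:7]2[CH:1]=[CH:9][C@H:3]1[CH2:10][CH2:5]2`

C7-C5 and C3-C10 are the two bonds that have to break in `COC(=O)[C:6]1=[C:2](C)[C@@H:7]2[CH:1]=[CH:9][C@H:3]1[CH2:10][CH2:5]2>>COC(=O)[c:6]1[c:2](C)[cH:7][cH:1][cH:9][cH:3]1.[CH2:10]=[CH2:5]`. The step drawn here, read from left to right, is a retro-Diels-Alder loss of an alkene from a bicyclooctadiene to an arene. Nothing has to be made between atoms that stand apart in the reactant: every other change is one of bond order between atoms already joined. In `COC(=O)[C:6]1=[C:2](C)[C@@H:7]2[CH:1]=[CH:9][C@H:3]1[CH2:10][CH2:5]2` the bridgeheads are C7 and C3, each bearing one hydrogen. Three bridges of two carbons join them. One runs through C2 and C6, drawn double between those two atoms; C2, bonded to C7, carries a methyl group, and C6, bonded to C3, carries the methyl ester group. One runs through C1 and C9, also drawn double, with one hydrogen on each carbon. The third is the saturated bridge of C5 and C10, two methylene groups. Once C7-C5 and C3-C10 are gone, C10-C5 rises to a double bond. That bridge leaves as ethene, `C=C`. What is new in `COC(=O)[c:6]1[cH:3][cH:9][cH:1][cH:7][c:2]1C` is the benzene ring of C7, C2, C6, C3, C9 and C1, with the methyl and ester groups on neighbouring ring atoms. Gas phase, electronic energies, barriers from the reactant at its lowest located minimum; the geometries come from B3LYP-D3(BJ)/def2-SVP. At B3LYP-D3(BJ)/def2-SVP this step's barrier is 30.5 kcal/mol, at B3LYP-D3(BJ)/def2-TZVP 27.8 kcal/mol: a move by -2.7 kcal/mol. Of its class 124 steps are computed alike: for them that move has a median of -2.5 kcal/mol, and eight of ten lie between -2.8 kcal/mol and -2.2 kcal/mol: this step lies inside that span. For a next step computed alike expect the barrier at B3LYP-D3(BJ)/def2-TZVP within 0.3 kcal/mol of its barrier at B3LYP-D3(BJ)/def2-SVP plus the class's median: it held in eight of ten or more of these steps. This step itself: 30.5 kcal/mol at B3LYP-D3(BJ)/def2-SVP against 27.8 kcal/mol at B3LYP-D3(BJ)/def2-TZVP, 2.7 kcal/mol apart; with the median added 28.0 kcal/mol, 0.2 kcal/mol apart: within the allowance. The 124 steps counted do not include this step. B3LYP-D3(BJ)/def2-TZVP puts this step's barrier too low: on the same geometries ωB97M-V/def2-TZVP gives 36.5 kcal/mol.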